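Start with the bonds that have to be made and broken in `c1ccc(Cc2ccc[n:9][c:4]2[N:5]=[N+:6]=[N-:3])cc1>>c1ccc(Cc2ccc[n:9]3[n:3][n:6][n:5][c:4]23)cc1`: you make N9-N3, joining the ring nitrogen N9 to the free end of the azide chain, and you lose no connection between two atoms. As drawn, from left to right, this step is an azide-tetrazole ring closure.

What do you see on the left? A pyridine ring with its ring nitrogen N9 and, next to it, the ring carbon C4. That carbon carries a chain of three nitrogens: N5 sits on C4, then comes N6, then N3 at the free end. As drawn, N6 bears a formal plus charge and N3 a formal minus charge. The ring carbon on the other side of C4 carries a benzyl group, a methylene carbon joined to a phenyl ring.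

What do you find on the right? A bicyclic molecule with no formal charges. Its five-membered ring holds four nitrogens and one carbon, and it shares an edge with the six-membered ring. The shared atoms are N9 and C4. What has become of the reacting nitrogens? N9 now has three ring bonds, to C4, to N3 and to a ring carbon, and N3 has two neighbours, N9 and N6. And the chain's other bonds? C4-N5 is drawn single on the left and is a ring bond of the tetrazole on the right. N5-N6 and N6-N3 are drawn double on the left and are likewise ring bonds of the tetrazole on the right.

The geometries come from B3LYP-D3(BJ)/def2-SVP and stay the same at both levels; by reaction energy is meant the difference between the reactant and the product, each at its lowest located minimum; electronic energies in the gas phase are used throughout. For this step the calculation gives a reaction energy of -0.7 kcal/mol at B3LYP-D3(BJ)/def2-SVP and of -6.3 kcal/mol at ωB97M-V/def2-TZVP: a shift of -5.6 kcal/mol. Among the 401 steps counted for this class, the same change of level shifts the reaction energy by -5.7 kcal/mol in the median, by -6.2 kcal/mol to -5.1 kcal/mol in eight of ten; this step is among those counted and lies inside that span. For a further step in this class, its reaction energy at B3LYP-D3(BJ)/def2-SVP less 5.7 kcal/mol stands for the one at ωB97M-V/def2-TZVP, usually to within 0.6 kcal/mol, that span's farthest reach from its median; the margin is on the shift between the two levels alone, not on how accurate either level is. For this step the rule yields -0.7 kcal/mol less 5.7 kcal/mol, that is -6.4 kcal/mol, against -6.3 kcal/mol at ωB97M-V/def2-TZVP, 0.1 kcal/mol away, inside the margin.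

How often such an estimate holds was counted on some computed cases of the class; for further cases it may hold less often.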